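Question: how high is the barrier of the step below, and how far does its value differ from level to level?

Answer: the reactant `C[Si](C)(C)[C@@H:6]1[C:8](=O)[CH:1]=[C:5]1C1OCCO1` is a four-membered ring with a carbonyl group in it. The trimethylsilyl group sits on C6, which is bonded to the carbonyl carbon C8. A five-membered ring with two oxygens sits on C5, the other neighbour of C6. C1 carries a single hydrogen and shares the ring double bond with C5. The product side is `C[Si](C)(C)/[CH:6]=[C:5](\C1OCCO1)[CH:1]=[C:8]=O`. As drawn, from left to right, this step is an electrocyclic ring opening of a cyclobutenone to a vinylketene.

Reading the two sides against each other, C8-C6 breaks. C8-C1 rises to a double bond, C5-C6 rises to a double bond, and C1-C5 drops to a single bond. The silyl group stays on C6, the five-membered ring stays on C5, and C8 keeps its oxygen.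

The saddle point and the minima on both sides were optimised at B3LYP-D3(BJ)/def2-SVP, the geometry's own level. On those geometries, B3LYP-D3(BJ)/6-31G(d) and ωB97X-D/6-311+G(d,p) are single points. Three questions are open. What does the passage through the saddle point cost at the geometry's own level? What does each single point give for it? How far does each single point stand from the geometry's own level?

Unless something else is named, an energy here is an electronic energy at B3LYP-D3(BJ)/def2-SVP in the gas phase, and a barrier is counted from the reactant at its lowest located minimum. Opening the ring costs a 25.8 kcal/mol barrier in electronic energy above the reactant at its lowest located minimum at B3LYP-D3(BJ)/def2-SVP in the gas phase. The first single point gives a 25.8 kcal/mol barrier in electronic energy above the reactant at its lowest located minimum at B3LYP-D3(BJ)/6-31G(d)//B3LYP-D3(BJ)/def2-SVP in the gas phase. The second single point gives a 29.2 kcal/mol barrier in electronic energy above the reactant at its lowest located minimum at ωB97X-D/6-311+G(d,p)//B3LYP-D3(BJ)/def2-SVP in the gas phase.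

Now the two ends of the step, taken in the same order of levels. The geometry's own level gives a reaction energy in electronic energy between the separate, relaxed molecules of the two sides at B3LYP-D3(BJ)/def2-SVP in the gas phase that comes to -5.1 kcal/mol. The first single point gives a reaction energy in electronic energy between the separate, relaxed molecules of the two sides at B3LYP-D3(BJ)/6-31G(d)//B3LYP-D3(BJ)/def2-SVP in the gas phase that comes to -4.3 kcal/mol. The second single point gives a reaction energy in electronic energy between the separate, relaxed molecules of the two sides at ωB97X-D/6-311+G(d,p)//B3LYP-D3(BJ)/def2-SVP in the gas phase that comes to -0.4 kcal/mol.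

Which way, and by how much, does each single point shift the barrier? Set against B3LYP-D3(BJ)/def2-SVP, B3LYP-D3(BJ)/6-31G(d)//B3LYP-D3(BJ)/def2-SVP moves the barrier, counted from the reactant at its lowest located minimum, by 0.0 kcal/mol, which counts as about the same, both in electronic energy in the gas phase. Set against B3LYP-D3(BJ)/def2-SVP, ωB97X-D/6-311+G(d,p)//B3LYP-D3(BJ)/def2-SVP raises the barrier, counted from the reactant at its lowest located minimum, by 3.4 kcal/mol, both in electronic energy in the gas phase.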